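The forecaster reasoned on seeing `c1ccc(F)nc1N1CC(NC(c2ccc3c(c2)c(c(n[n:2]3)C)C)=O)C1.C=C[CH2:4][Br:3]>>c1ccc(nc1N1CC(C1)NC(c1cc2c(cc1)[n+:2]([CH2:4]C=C)nc(C)c2C)=O)F.[Br-:3]` that two neutral molecules would become a cation and an anion, and that separating those charges should be costly. The drawing shows an SN2 attack on an alkyl halide by the ring nitrogen of a pyridine-type heteroarene. In the drawn structures N2-C4 forms and C4-Br3 breaks. What has to be known before anything can be estimated? How good a nucleophile is N2, and how readily does the other partner give up its bromide? The forecaster judged that N2 would be a reasonable nucleophile but somewhat weaker than a pyridine nitrogen. It reasoned that the vinyl group next to C4 would stabilise the transition state and that bromide would be a good leaving group. It also expected attraction between the two molecules to pull the energy down, and it thought the amide hydrogen could help the departing bromide. The forecaster concluded that these effects would only partly offset the cost of the charges. The forecaster expected a late transition state, with C4-Br3 greatly stretched and N2-C4 fairly short.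

Each of those claims needs a number. OrbMol v2 (a neural network potential) produced energies and structures. Gas-phase electronic energy is meant, counted from the isolated molecules, except where stated. How high does the climb really go? The calculation shows a barrier of 25.3 kcal/mol. The blind guess of 18.0 kcal/mol for the barrier proved 7.3 kcal/mol too low. The barrier is that of a single initial conformer.

A barrier says nothing about the shape of the saddle point, so the geometry has to be asked about separately. What angle do the three reacting atoms make? The computed structure has N2-C4-Br3 at 169° in the transition structure. Lengths alone leave open how much bonding remains, and that needs a definition. Bond orders (Wiberg) and charges were taken from GFN2-xTB. How much of each bond is present at the saddle point? The computed values are N2-C4 with a bond order of 0.47 at the saddle and C4-Br3 with a bond order of 0.32.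

Now the distances, each with a reference. What is the reference for the breaking bond? The allyl bromide shows C4-Br3 at 1.96 Å in the path's first minimum. And at the transition state? Next comes a C4-Br3 distance of 2.60 Å at the saddle. The guess of 2.58 Å for C4-Br3 ended up 0.02 Å too short. What is the reference for the new bond? The cation shows N2-C4 at 1.48 Å at the path's end. And at the transition state? Here the structure has N2-C4 of length 1.90 Å in the transition state. The guess of 2.03 Å for N2-C4 came out 0.13 Å too long. The potential was fitted to ωB97M-V with def2-TZVPD.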